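`CO[C-:2]([CH:7]=[CH2:9])[N+:5]#[C:1]C>>CO[C:2]1=[CH:7][CH2:9][C:1](C)=[N:5]1`

`C[C:1]#[N+:5][C-:2](c1ccco1)[CH:7]=[CH2:9]>>C[C:1]1=[N:5][C:2](c2ccco2)=[CH:7][CH2:9]1`

As drawn, from left to right, either reaction is a 1,5-electrocyclisation of a C-vinyl nitrile ylide.

Both the methoxy member and the 2-furyl member start from the same open chain: a methyl group on C1, a triple bond from C1 to N5, then C2, then a vinyl group made of C7 and C9. N5 carries the formal positive charge and C2 the formal negative charge. In each reaction the methylene end of the vinyl group, C9, closes onto C1, and C1-C9 is the new bond; no bond breaks as drawn. In the same step C2-C7 rises to a double bond and C7-C9 drops to a single bond. Each product is a neutral five-membered ring with one nitrogen atom. In that ring C1 keeps its methyl group and is double-bonded to N5, C9 is a ring methylene, and C2 is double-bonded to C7. The one change between the reactions is the group on C2: the methoxy member has a methoxy group, bound through its oxygen, and the 2-furyl member has a furan ring, bound through the ring carbon beside the ring oxygen. C2 is no end of the new bond: N5 stands between it and C1, and C7 between it and C9. The group stays on C2 in the product.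

Gaps of 1.0 kcal/mol or less are left uncalled; each structure is the one optimised in the gas phase, with the solvent model added by a single-point calculation; for either member a barrier is the height above the reactant at its lowest located minimum; electronic energy and the level B3LYP-D3(BJ)/def2-SVP apply to every barrier here.

In the gas phase the barrier is 10.1 kcal/mol for the methoxy member and 11.6 kcal/mol for the 2-furyl member; the methoxy member's is the lower by 1.5 kcal/mol.

In a conductor-like polarizable continuum model of toluene one finds a barrier of 10.0 kcal/mol for the methoxy member and of 11.4 kcal/mol for the 2-furyl member, a gap of 1.4 kcal/mol with the methoxy member as the lower.

Going from the gas phase to the conductor-like model of toluene, the barrier of the methoxy member moves by -0.1 kcal/mol, that of the 2-furyl member by -0.2 kcal/mol; the 2-furyl member's barrier less the methoxy member's makes a gap of +1.5 kcal/mol before the change and of +1.4 kcal/mol after, a move of 0.1 kcal/mol.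

Among 112 counted pairs that 98 reactions of the class form, barriers move by 0.1 kcal/mol in the median, gaps by 0.1 kcal/mol, each taken without its sign; in eight of ten pairs the gap moves by 0.3 kcal/mol at most; of the 57 pairs whose gap is called in the gas phase, the order in the conductor-like model of toluene is the same in 53, the reverse in none and too close to call in 4; this pair is among those counted.

If a further pair of this class is in question, the estimate of the gap in the conductor-like model of toluene is the gap in the gas phase, to within 0.3 kcal/mol in eight cases of ten; a barrier by itself moves by 0.1 kcal/mol in the median, no further than a gap (0.1 kcal/mol); what is counted is what the change of medium does to a pair's gap, not the error of the continuum model.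

This pair's gap moves by 0.1 kcal/mol, within the allowance of 0.3 kcal/mol; the methoxy member has the lower barrier in the gas phase and in the conductor-like model of toluene alike: the order holds.

How often such an estimate holds was counted on some computed cases of the class; for further cases it may hold less often.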